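The dimethoxymethyl member: `[N-:3]=[N+:9]=[O:7].COC(OC)[C:8](C)=[CH2:1]>>COC(OC)[C@:8]1(C)[N:3]=[N:9][O:7][CH2:1]1`

The cyanomethyl member: `[N-:3]=[N+:9]=[O:7].C[C:8](CC#N)=[CH2:1]>>C[C@:8]1(CC#N)[N:3]=[N:9][O:7][CH2:1]1`

One class holds both reactions shown: taken from left to right as drawn, either one is a 1,3-dipolar cycloaddition of nitrous oxide to an alkene.

The single change between the two structures is the group on C8: the dimethoxymethyl member carries there a carbon bearing one hydrogen and two methoxy groups, the cyanomethyl member a methylene carbon bearing a cyano group. On the left-hand side of each reaction stand two molecules. One is nitrous oxide, a chain of N3, N9 and O7 with a formal negative charge on N3 and a formal positive charge on N9. The other is an alkene whose double bond joins the methylene end C1 to C8, and C8 bears a methyl group beside the varied group. On the right-hand side stands one molecule with a ring of five atoms: C8, N3, N9, O7 and C1. The right-hand side has two bonds that the left-hand side lacks, O7-C1 and N3-C8. C1-C8 drops to a single bond, O7-N9 drops to a single bond, and the formal charges are gone. In each member the varied group stands directly on C8, an atom whose bonds change: on the left-hand side at one end of the double bond, on the right-hand side on a ring atom bonded to N3 and C1.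

Which member has the lower, that is the more negative, reaction energy is said only for differences above 1.0 kcal/mol; the level B3LYP-D3(BJ)/def2-SVP and the gas phase are common to the four reaction energies; reactants and products keep the structures optimised at B3LYP-D3(BJ)/def2-SVP, where their harmonic frequencies are computed as well; a reaction energy is, for both members, the difference between the separate, relaxed molecules of the two sides, left-hand side subtracted from right-hand side; free energy is meant at 298.15 K, with each molecule as an ideal gas at 1 atm; both reactions join two molecules into one; the entropy lost with the free motion of two molecules enters only the free energy, with a plus sign. The dimethoxymethyl member's reaction energy in electronic energy amounts to -9.3 kcal/mol, the cyanomethyl member's to -6.8 kcal/mol, so that the dimethoxymethyl member lies 2.5 kcal/mol lower. The reaction energies in free energy are 5.3 kcal/mol (the dimethoxymethyl member) and 7.4 kcal/mol (the cyanomethyl member): the dimethoxymethyl member is lower in reaction energy by 2.1 kcal/mol. The difference, the cyanomethyl member's reaction energy less the dimethoxymethyl member's, is itself a reaction energy: that of a formal exchange, the cyanomethyl member's reaction run forwards and the dimethoxymethyl member's run backwards. On going from electronic energy to free energy the reaction energy of the dimethoxymethyl member shifts by +14.6 kcal/mol, the one of the cyanomethyl member by +14.2 kcal/mol; the difference between the two changes by 0.4 kcal/mol, from +2.5 kcal/mol to +2.1 kcal/mol. Within the class (242 counted pairs from 211 reactions), 0.4 kcal/mol is the median size of a difference's change, 14.5 kcal/mol that of a reaction energy's shift; in eight pairs out of ten the change is 0.9 kcal/mol or less; 177 pairs can be ranked in electronic energy, and in free energy the ranking is unchanged in 162, reversed in none and lost, as too close, in 15; this pair was itself counted for the class. If a pair is a new one of this class, take the difference in free energy to be its value in electronic energy: within 0.9 kcal/mol of that value eight times out of ten; the ranking is kept in 162 of 177 ranked pairs; one reaction energy alone shifts by 14.5 kcal/mol in the median, at least double the 0.4 kcal/mol of a difference; whether the harmonic treatment is right in itself, these counts do not say. Held against that rule, this pair's difference changes by 0.4 kcal/mol, within the rule's 0.9 kcal/mol; the ranking is the same both times: the dimethoxymethyl member lies lower in electronic energy and in free energy.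

How often such an estimate holds was counted on some computed cases of the class; for further cases it may hold less often.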